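I start with what is drawn. The azide is `C[Si](C)(C)[N:4]=[N+:5]=[N-:3]`. N4 carries the trimethylsilyl group. N5 sits in the middle with the formal positive charge. N3 is the terminal nitrogen with the formal negative charge. The alkyne is `Br[C:9]#[CH:7]`. C9 carries the bromine. C7 carries the hydrogen.

Now the product, `C[Si](C)(C)[n:4]1[n:5][n:3][c:9](Br)[cH:7]1`. I trace the ring atom by atom: N4, N5, N3, C9, C7, and back to N4. That is a five-membered ring as drawn. The silyl group is still on N4, and the bromine is still on C9.

Which bonds must change? N4-C7 forms. N3-C9 forms. These are the two new bonds. C7-C9 is a triple bond in the alkyne and a ring bond in the product. The silylated nitrogen has joined the carbon with the hydrogen. The terminal nitrogen has joined the carbon with the bromine.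

At the saddle point the reacting atoms form a ring of five atoms. That geometry, and the minima on both sides, were optimised at B3LYP-D3(BJ)/def2-SVP. Every other level here is a single point on those geometries.

My questions are plain. How high is the barrier at the geometry's own level? What does each of the other levels give for it? By how much does each differ from the geometry's own level, and in which direction?

I fix the convention before any energy: what follows is electronic energy at B3LYP-D3(BJ)/def2-SVP in the gas phase wherever nothing else is named, with each barrier counted from the separated molecules.

I take the barrier level by level, and the calculation has a barrier of 17.4 kcal/mol in electronic energy above the separated molecules at B3LYP-D3(BJ)/def2-SVP in the gas phase. Keeping the same functional with the other basis set, I find a barrier of 20.6 kcal/mol in electronic energy above the separated molecules at B3LYP-D3(BJ)/def2-TZVP//B3LYP-D3(BJ)/def2-SVP in the gas phase. Next on my list comes a barrier of 22.4 kcal/mol in electronic energy above the separated molecules at ωB97M-V/def2-TZVP//B3LYP-D3(BJ)/def2-SVP in the gas phase. The remaining level yields a barrier of 21.4 kcal/mol in electronic energy above the separated molecules at ωB97X-D/def2-SVP//B3LYP-D3(BJ)/def2-SVP in the gas phase.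

Now the reaction energies, in the same order. The geometry's own level has a -70.9 kcal/mol reaction energy in electronic energy between the separate, relaxed molecules of the two sides at B3LYP-D3(BJ)/def2-SVP in the gas phase. Then comes a -63.8 kcal/mol reaction energy in electronic energy between the separate, relaxed molecules of the two sides at B3LYP-D3(BJ)/def2-TZVP//B3LYP-D3(BJ)/def2-SVP in the gas phase. After that I note a -71.7 kcal/mol reaction energy in electronic energy between the separate, relaxed molecules of the two sides at ωB97M-V/def2-TZVP//B3LYP-D3(BJ)/def2-SVP in the gas phase. The list closes with a -77.0 kcal/mol reaction energy in electronic energy between the separate, relaxed molecules of the two sides at ωB97X-D/def2-SVP//B3LYP-D3(BJ)/def2-SVP in the gas phase.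

Now the shifts of the barrier, same order again. Set against B3LYP-D3(BJ)/def2-SVP, B3LYP-D3(BJ)/def2-TZVP//B3LYP-D3(BJ)/def2-SVP raises the barrier, counted from the separated molecules, by 3.2 kcal/mol, both in electronic energy in the gas phase. Set against B3LYP-D3(BJ)/def2-SVP, ωB97M-V/def2-TZVP//B3LYP-D3(BJ)/def2-SVP raises the barrier, counted from the separated molecules, by 5.0 kcal/mol, both in electronic energy in the gas phase. Set against B3LYP-D3(BJ)/def2-SVP, ωB97X-D/def2-SVP//B3LYP-D3(BJ)/def2-SVP raises the barrier, counted from the separated molecules, by 4.0 kcal/mol, both in electronic energy in the gas phase.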